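Start at the reactant end, with both partners still exactly as drawn. One is `C=CC[N+:2](=[CH2:5])[O-:9]`: N2 carries an allyl group and a formal positive charge, is double-bonded to the methylene carbon C5, and is single-bonded to O9, which holds the formal negative charge. The other is `COC(=O)[CH:3]=[CH2:6]`, where the methylene end C6 is double-bonded to C3, and C3 is the carbon that bears the methyl ester group.

The product is `C=CC[N:2]1[CH2:5][CH2:6][C@H:3](C(=O)OC)[O:9]1`. Reading the two drawings side by side shows what has to happen. C5-C6 forms, and O9-C3 forms. C5-N2 drops to a single bond, and C6-C3 drops to a single bond as well. The ring in the product is made of N2, C5, C6, C3 and O9, so it is a saturated ring of five atoms, with the ester group on the carbon next to the ring oxygen and the allyl group untouched on nitrogen. The allyl double bond takes no part at all. At the transition state the reacting atoms form a ring of five atoms, in the endo arrangement, with the ester carbonyl group s-cis to the reacting C6-C3 double bond.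

A chemist planning to use this reaction wants a handful of plain things from the calculation. Where on the path does the top of the hill lie? How long are the two new bonds there? Do the carbon-carbon bond and the carbon-oxygen bond close side by side, or one after the other? And how high is the hill?

Two conventions come ahead of any value. On the bonding side, by bond order is meant the Wiberg bond order in the IAO basis, by charge the IAO charge. On the energy side, the level is B3LYP-D3(BJ)/def2-SVP in the gas phase and the energies are given in electronic energy, unless something else is named; a barrier is counted from the complex of the two partners.

Now walk along the path and stop at its highest point, with an eye on the gap between the two methylene carbons and on the gap between the oxygen and the ester-bearing carbon. 45% into the stretch of the path in which the bonds change, the electronic energy at B3LYP-D3(BJ)/def2-SVP in the gas phase stands at 10.0 kcal/mol above the complex of the two partners; C5-C6 is 2.05 Å long (bond order 0.47), O9-C3 is 2.26 Å long (0.27).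

That stop is the saddle point, and the climb to it comes out as a 10.0 kcal/mol barrier in electronic energy above the complex of the two partners at B3LYP-D3(BJ)/def2-SVP in the gas phase. A single-point energy on the same geometry returns a 13.9 kcal/mol barrier in electronic energy above the complex of the two partners at ωB97M-V/def2-TZVP//B3LYP-D3(BJ)/def2-SVP in the gas phase.

The two forming bonds can be followed over the whole path, which takes care of the question of sequence. In the computed path, along the path C5-C6 changes before O9-C3.

What remains is the product end. The things to look at there are the same two contacts, now as ring bonds, and the position of the energy relative to the starting complex. 98% into the stretch of the path in which the bonds change, the electronic energy at B3LYP-D3(BJ)/def2-SVP in the gas phase stands at 15.1 kcal/mol below the complex of the two partners; C5-C6 is 1.56 Å long (bond order 0.96), O9-C3 is 1.60 Å long (0.83).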